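The question is how high the barrier of this step is and what its transition state looks like: `COC(OC)/[N:4]=[CH:8]/[N:9](C)[C:1](C)=O>>COC(OC)[N:4](/[CH:8]=[N:9]/C)[C:1](C)=O`. The forecaster saw the structures, the bonds that change, the level, the medium and the question; it saw no length, no bond order and no energy from the calculation.

On the left, C1 is the carbonyl carbon of an acetyl group and sits on N9. N9 also bears a methyl group and is joined to C8, the central carbon of the amidine, which carries a hydrogen. C8 is double-bonded to N4, and N4 bears the dimethoxymethyl group. On the right, the acetyl group sits on N4, which keeps the dimethoxymethyl group, and N9 keeps its methyl group. C1-N4 forms and C1-N9 breaks. N9-C8 rises to a double bond and C8-N4 drops to a single bond. As drawn, from left to right, this step is a 1,3-shift of an acyl group between the two nitrogens of an amidine.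

The forecaster reasoned that N9 would donate into the acetyl carbonyl and that C1-N9 would be reasonably strong. It reasoned that the two oxygen atoms of the dimethoxymethyl group would pull electron density from N4 and make it the poorer nucleophile. The forecaster thought the lone pair on N4 would be well placed for attack on C1. The forecaster expected the barrier to be set largely by the cyclic geometry of N4, C8, N9 and C1 and by the loss of amide conjugation at C1. It reasoned that the shift would convert one amidine into a closely related one, and that the transition state should be central. The forecaster expected C1-N4 and C1-N9 to be of comparable length at that point, with both bonds long. It reasoned that N4 would be slow to bond, so C1-N4 should be slightly longer than C1-N9.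

The answer takes the energies first and the two lengths next. For the energies, unless something else is named, an energy here is an electronic energy at PBE0-D3(BJ)/def2-SVP on geometries from B3LYP-D3(BJ)/def2-SVP in the gas phase, and a barrier is counted from the minimum at the reactant end of the path. The transition state has a single imaginary frequency of 293i cm-1, and the path runs in one stage. Over the whole step the calculation has a reaction energy of 14.8 kcal/mol in electronic energy between the minima at the two ends of the path at PBE0-D3(BJ)/def2-SVP//B3LYP-D3(BJ)/def2-SVP in the gas phase. The step as drawn carries a barrier in electronic energy above the minimum at the reactant end of the path at PBE0-D3(BJ)/def2-SVP//B3LYP-D3(BJ)/def2-SVP in the gas phase that comes to 35.4 kcal/mol. The blind forecast of 31.0 kcal/mol for the barrier in electronic energy above the minimum at the reactant end of the path at PBE0-D3(BJ)/def2-SVP//B3LYP-D3(BJ)/def2-SVP in the gas phase lies 4.4 kcal/mol under the calculated value.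

The breaking bond begins with C1-N9 at 1.41 Å at the reactant end of the path. In the optimised structure of the transition state there is C1-N9 at 1.78 Å at the transition state. The forecast of 1.90 Å for C1-N9 is 0.12 Å longer than the calculated value and counts as a hit. For the forming bond the same structure has C1-N4 at 1.71 Å. The forecast of 1.98 Å for C1-N4 is 0.27 Å longer than the calculated value. The guess that C1-N4 would be slightly longer than C1-N9 at the transition state does not hold: C1-N4 is the shorter bond. The path ends with C1-N4 at 1.47 Å at the product end of the path.

The electrons come next. By bond order is meant the Wiberg bond order in the IAO basis, by charge the IAO charge, at B3LYP-D3(BJ)/def2-SVP. The two bonds to C1 show a C1-N4 bond order of 0.60 at the transition state and a C1-N9 bond order of 0.53. Inside the amidine the calculation has an N9-C8 bond order of 1.50 and a C8-N4 bond order of 1.40. On C1 there stand a charge of 0.43 e on C1 at the reactant end of the path and a charge of 0.46 e on C1 at the transition state. N9 comes with a charge of -0.16 e on N9 at the reactant end of the path and a charge of -0.24 e on N9 at the transition state. N4 comes with a charge of -0.36 e on N4 at the reactant end of the path and a charge of -0.26 e on N4 at the transition state. Of the stretching of the two forming and breaking bonds in the imaginary mode, C1-N9 makes up 62%. C1-N4 has covered 66% of the way to its product bond order at the transition state, and C1-N9 has covered 51% of the way to its product bond order. On average the two forming and breaking bonds stand at 59% of their change in bond order. The blind forecast that the transition state would be central holds: this is a central transition state.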